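What the forecaster could see: the structures, the two bonds that change, the level of theory and the medium. What it could not see: any number of the calculation.

Reaction as drawn: `C1[N:3](CCC)C[C@H](CCC1)c1cc(ccc1)O.C[CH2:1][Br:8]>>CCC[N@@+:3]1([CH2:1]C)CCCC[C@H](c2cccc(O)c2)C1.[Br-:8]`

As drawn, the step is a displacement of halide from an alkyl halide by a tertiary amine.

The substrate carries a seven-membered ring with one nitrogen, a propyl chain on that nitrogen and a hydroxyphenyl group on a ring carbon. That nitrogen is N3. The bromoethane has its bromine on the methylene carbon C1. N3-C1 forms and C1-Br8 breaks. The nitrogen in the product carries four carbons and a positive charge, and bromide is the second product.

The forecaster reasoned that two neutral partners must turn into separated charges. It thought that only the attraction between the ammonium centre and the departing bromide would stabilise this. A trialkyl nitrogen should be a strong nucleophile and bromide should be a good leaving group, and both should lower the barrier. The forecaster expected the propyl chain, the ring carbons and the methyl on C1 to cost energy around the forming bond. The aryl group should add only mild hindrance. From these pulls the forecaster inferred a single figure for the barrier.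

For the geometry, charge separation should demand substantial departure of bromide from C1. The forecaster expected a clearly stretched C1-Br8 on that account. The forecaster expected N3-C1 to stay clearly longer than its product value. It thought that the groups around the forming bond and the strong nucleophile would keep N3-C1 from being very short.

The origin of both geometries and energies is OrbMol v2, which is a neural network potential.

The zero is the complex of the two partners, in gas-phase electronic energy, unless said otherwise.

How high is the climb? The calculation gives a barrier that comes to 27.0 kcal/mol. The blind forecast of 23.0 kcal/mol for the barrier came out 4.0 kcal/mol too low. The barrier belongs to a single initial conformer.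

Now the geometry. Bond orders (Wiberg) and charges were taken from GFN2-xTB. The computed saddle point shows an angle N3-C1-Br8 of 159° in the transition structure.

Next, the bond to bromine. The computed structures have C1-Br8 of length 1.96 Å at the path's reactant end and C1-Br8 at 2.51 Å at the saddle. The forecast of 2.52 Å for C1-Br8 proved 0.01 Å too long. Alongside this comes a C1-Br8 bond order of 0.55.

Last, the bond to nitrogen. The saddle point shows an N3-C1 bond order of 0.32. The computed lengths for this bond are N3-C1 at 1.52 Å at the product end of the path and N3-C1 at 2.04 Å at the saddle. The forecast of 2.08 Å for N3-C1 was 0.04 Å too long. The potential approximates ωB97M-V in def2-TZVPD.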